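Let us begin with what the forecaster had in front of it: the drawn structures, the bonds that change, the level, the medium and the question asked. It had no computed number of any kind, no energy, no length, no charge. So we stand where it stood and read the board from left to right: `N#Cc1cccc([C@H:9]2[CH:5]=[CH:6][CH2:7][O:8][S@@:2]2=O)c1>>N#Cc1cccc(/[CH:9]=[CH:5]/[CH:6]=[CH2:7])c1.O=[S:2]=[O:8]`. On the left we have a six-membered ring, and we can walk around it: C9, C5, C6, C7, O8, S2, and back to C9. C9 carries the aryl ring, with the cyano group meta to that ring's link to C9. C5 and C6 share the ring's carbon-carbon double bond, C7 is a methylene end bound to O8, and S2 bears a second oxygen outside the ring. On the right we find an open chain of four carbons, still carrying the aryl ring at C9, and a small triatomic molecule made of S2, O8 and the other oxygen.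

Reading the two sides against each other, C9-S2 and C7-O8 break. C9-C5 and C6-C7 rise to a double bond, C5-C6 drops to a single bond, and O8-S2 rises to a double bond. As drawn, from left to right, this step is a retro-hetero-Diels-Alder loss of sulfur dioxide from a sultine to a diene.

What would somebody make of this with only the drawing? The forecaster reasoned that the two breaking bonds would be unequally advanced. It reasoned that a carbon-sulfur bond would be longer and weaker than a carbon-oxygen bond. It argued that the aryl ring on C9 would stabilise any partial positive or radical character as that bond loosened. The forecaster expected C9-S2 to be stretched considerably further than C7-O8 at the transition state. The oxygen end was expected to stay nearer its bonded length. The forecaster judged the ring to be a not very stable starting point. It reasoned that a conjugated diene plus a small stable molecule would be attractive products, and it inferred a figure for the barrier from that. Both bonds were expected to be stretched yet short of cleavage; the forecaster concluded that the transition state would be central.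

Now to the calculation, taking the questions as the atoms raise them. The path runs in one stage, and its saddle point is the exo one, with the reacting atoms in a ring of six. That saddle point has a single imaginary frequency of 438i cm-1.

We start at the sulfur end of the ring. For the bond from C9 the calculation has C9-S2 at 1.96 Å at the reactant end of the path and C9-S2 at 2.45 Å at the transition state. The forecast of 2.55 Å for C9-S2 was 0.10 Å too long, which counts as a hit. Across the ring, the optimised structures have C7-O8 at 1.45 Å at the reactant end of the path and C7-O8 at 1.87 Å at the transition state. The forecast of 2.05 Å for C7-O8 was 0.18 Å too long.

We watch the motion at the saddle point next. C7-O8 makes up 91% of the stretching of the two breaking bonds in the imaginary mode, and C9-S2 makes up 9% of the stretching of the two breaking bonds in the imaginary mode.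

How much bonding is left in these bonds? Before we read that, charges are IAO charges and bond orders are Wiberg bond orders in the IAO basis, at B3LYP-D3(BJ)/def2-SVP. The bond order of C9-S2 at the transition state, 0.32, is smaller than that of C7-O8, 0.47. Along the carbon chain the transition state has a C9-C5 bond order of 1.38 at the transition state, a C6-C7 bond order of 1.34 and a C5-C6 bond order of 1.47. At the sulfur end we find an O8-S2 bond order of 1.10. Put as progress, C9-S2 has covered 60% of the way to its product bond order, and C7-O8 has covered 49% of the way to its product bond order. The two breaking bonds have made 54% of their change in bond order on average, and the calculation arrives at a synchronicity of 0.90 at the transition state. On the place of the saddle point along the path, the blind forecast that the transition state would be central holds: the transition state is central.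

The sulfur and oxygen atoms remain to be looked at. Their charges come next, and for the ring oxygen we find O8 with a charge of -0.55 e at the reactant end of the path and O8 with a charge of -0.63 e at the transition state. For sulfur we find S2 with a charge of 1.23 e at the reactant end of the path and S2 with a charge of 1.21 e at the transition state.

That leaves the energy. What follows is electronic energy at ωB97M-V/def2-TZVP on geometries from B3LYP-D3(BJ)/def2-SVP in the gas phase wherever nothing else is named, with each barrier counted from the minimum at the reactant end of the path. Across the whole step the calculation has a reaction energy in electronic energy between the minima at the two ends of the path at ωB97M-V/def2-TZVP//B3LYP-D3(BJ)/def2-SVP in the gas phase that comes to 0.8 kcal/mol. The climb comes out as a barrier in electronic energy above the minimum at the reactant end of the path at ωB97M-V/def2-TZVP//B3LYP-D3(BJ)/def2-SVP in the gas phase that comes to 22.4 kcal/mol. The blind forecast of 25.0 kcal/mol for the barrier in electronic energy above the minimum at the reactant end of the path at ωB97M-V/def2-TZVP//B3LYP-D3(BJ)/def2-SVP in the gas phase was 2.6 kcal/mol too high.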